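`c1c(c[cH:11][c:1](-[c:9]2[n:5](-[c:6]3[cH:2]cc(c[c:8]3[O:7]C)OC)[c:3](nn2)[S:4]C)c1)Cl`

The moving part is the N5-C6 bond, which ties a five-membered triazole ring to a benzene ring. The whole molecule is `c1c(c[cH:11][c:1](-[c:9]2[n:5](-[c:6]3[cH:2]cc(c[c:8]3[O:7]C)OC)[c:3](nn2)[S:4]C)c1)Cl`. The motion is a turn around the bond between two aromatic rings, through the flat form. The benzene ring carries a further methoxy group para to C6, and the aryl ring on C9 carries chlorine para to C1. Next to the axis, C9 bears an aryl ring, C3 bears a sulfur substituent, C2 bears a hydrogen and C8 bears a methoxy group. Behind both energies and geometries stands the neural network potential OrbMol v2. Going through the plane brings C3 past C2 and C9 past C8.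

A forecaster studied the drawing alone. The forecaster saw N5 flanked by C3 with its methylthio group and by C9 with its chlorophenyl ring, and saw that the benzene ring offered a hindered edge at C8 with O7 and an open edge at C2 with H2. The start was judged to lie near perpendicular, as that removed the clashes at little cost, conjugation between the rings being weak, with some tilt from square allowed for attraction between O7 and the neighbouring aryl ring or for a stacking offset. In the flat form H2 had to pass S4 while O7 had to pass the chlorophenyl ring, and the forecaster took the second contact as the worse one, the one that set the barrier. That ring was thought able to turn toward perpendicular to the triazole and offer O7 its face, though the ortho hydrogen on C11 stayed near; the methoxy methyl was placed pointing away from the triazole, and the methylthio group was allowed to swing its methyl from H2 while the large sulfur stayed pressed. The outward splay of the five-membered ring's substituents, together with bending bonds and puckering rings, was counted as relief, yet large neighbours on both sides plus an ortho group still led the forecaster to a substantial barrier.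

The calculation follows the molecule along this path, and the geometry comes first. How far does the benzene ring sit from the plane of the triazole ring? In the first minimum the twist about N5-C6 is about 65°, at the saddle point 6°, in the second minimum about 65°. For the twist at the start the guess came to 78°, about 13° too wide. What happens to the bond itself on the way? N5-C6 goes from 1.42 Å in the first minimum to 1.45 Å in the transition structure and to 1.42 Å in the second minimum. At the transition state the torsion C3-N5-C6-C8 comes to -177°. Which contacts mark the crossing? Where C3 passes C2, the nearest approach is S4···H2 at 2.17 Å. On the edge where C9 faces C8, the closest contact at the saddle point is C1···O7 at 2.52 Å. C9-C1 turns as well on the way. The scale is gas-phase electronic energy, from the starting minimum, where nothing else is named. The path crests at a saddle point 22.9 kcal/mol above the start in electronic energy. One starting conformer underlies the barrier. On the barrier in electronic energy the forecaster said 21.0 kcal/mol, which is 1.9 kcal/mol too low. The potential mimics ωB97M-V/def2-TZVPD. The same saddle point carries 23.7 kcal/mol as the free energy of activation at 298 K (Grimme's treatment of low modes). The end lies at 0.0 kcal/mol in electronic energy against the start, which counts as level. In free energy at 298 K, end minus start is 0.1 kcal/mol. The passage with C3 facing C8 was not computed.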